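What happens to the ring in `CC(=O)N(C)c1cccc([C:9]2=[CH:3][C:10](=[O:2])[C:4](=[O:6])[O:5]2)c1>>CC(=O)N(C)c1cccc([C:9]([CH:3]=[C:10]=[O:2])=[O:5])c1.[C-:4]#[O+:6]`, and how far apart do the barriers from two kinds of calculation lie?

Let's start with what sits at each atom. The five-membered ring of `CC(=O)N(C)c1cccc([C:9]2=[CH:3][C:10](=[O:2])[C:4](=[O:6])[O:5]2)c1` is made up of C9, C3, C10, C4 and O5. C9 carries a phenyl ring, and at the meta position of that phenyl ring stands a nitrogen with a methyl group and an acetyl group. C3 bears the one hydrogen of the five-membered ring and is joined to C9 by a double bond. C10 carries the ketone oxygen O2. Its neighbour C4 carries the carbonyl oxygen O6 and is bonded to the ring oxygen O5, and these three atoms form the lactone group of the ring.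

As drawn, from left to right, this step is a loss of carbon monoxide from a furan-2,3-dione to an alpha-oxoketene.

Two bonds break, O5-C4 and C4-C10, and both of them end at C4. That carbon leaves the ring with O6 as carbon monoxide, `[C-]#[O+]`, drawn with a triple bond and a formal charge on each of its two atoms. In `CC(=O)N(C)c1cccc([C:9](=[O:5])[CH:3]=[C:10]=[O:2])c1`, O5-C9 rises to a double bond, giving a new ketone at C9. C3-C9 drops to a single bond, and C10-C3 rises to a double bond, giving a ketene with C10 at its centre.

Barriers from the reactant at its lowest located minimum, in electronic energy, in the gas phase, on geometries optimised at B3LYP-D3(BJ)/def2-SVP. Between B3LYP-D3(BJ)/def2-SVP and ωB97M-V/def2-TZVP this step's barrier moves by -0.3 kcal/mol: from 28.5 kcal/mol to 28.2 kcal/mol. Of its class 334 steps are computed alike: for them that move has a median of -0.5 kcal/mol, and eight of ten lie between -2.5 kcal/mol and +0.1 kcal/mol: this step lies inside that span. The class's median move is small, -0.5 kcal/mol, so it is the allowance that counts; take the barrier at B3LYP-D3(BJ)/def2-SVP of a next step computed alike and add the median of its class; the barrier at ωB97M-V/def2-TZVP should lie within 2.0 kcal/mol of that: eight of ten or more of the counted steps lay inside. If nothing is added, this step's barrier at B3LYP-D3(BJ)/def2-SVP is 0.3 kcal/mol off the one at ωB97M-V/def2-TZVP; the sum with the median, 28.0 kcal/mol, is 0.2 kcal/mol off, within the allowance. This step is one of the 334 steps counted.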